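`C1CC1C1([S@@H+:6][SiH2-:2])CC1`

Si2-H6 and S6-H6 are the two bonds at issue in `C1CC1C1([S@@H+:6][SiH2-:2])CC1>>C1CC1C1([S:6][SiH3:2])CC1`. As drawn, from left to right, this step is a shift of a hydrogen from sulfur to silicon in the Lewis adduct of a silylene with a single thiol molecule, the second half of the insertion into the S-H bond, computed in the gas phase. On the left stands that adduct, a single molecule with formal charges on two neighbouring atoms: S6 is positive and carries H6, and Si2 is negative and carries two hydrogens of its own. The third bond at S6 runs to a carbon of a three-membered ring, and that same carbon bears a cyclopropyl group as its other substituent. On the right stands a neutral silyl sulfide with no formal charge on any atom. Its S6 has two bonds, one to Si2 and one to the ring carbon, and its Si2 has three hydrogens, the former H6 among them. Si2-H6 is new on the product side and S6-H6 is gone from it: H6 passes from S6 to Si2. By reaction energy is meant the difference between the reactant and the product, each at its lowest located minimum; both levels are run on one set of geometries, from B3LYP-D3(BJ)/def2-SVP; all energies are electronic energies in the gas phase. From B3LYP-D3(BJ)/def2-SVP to ωB97M-V/def2-TZVP this step's reaction energy goes from -43.8 kcal/mol to -44.7 kcal/mol; the shift is -0.9 kcal/mol. For this class (141 counted steps), shifts run from -2.5 kcal/mol to -0.9 kcal/mol in eight cases of ten, with a median of -1.7 kcal/mol; among those counted, this step lies at the upper end of that span. As to a further step of the class, the reaction energy at ωB97M-V/def2-TZVP is estimated as the one at B3LYP-D3(BJ)/def2-SVP less 1.7 kcal/mol, allowing 0.8 kcal/mol (how far that span reaches from its median); that margin is on the change of level alone. This step by the rule: -43.8 kcal/mol less 1.7 kcal/mol comes to -45.5 kcal/mol; at ωB97M-V/def2-TZVP the calculation gives -44.7 kcal/mol; the difference, 0.8 kcal/mol, is inside the margin; without the median shift the two values lie 0.9 kcal/mol apart.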